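`CC(C)CCC[S@H+:3][SiH2-:2]>>CC(C)CCC[S:3][SiH3:2]`

`COc1cccc(CC[S@@H+:3][SiH2-:2])c1>>COc1cccc(CC[S:3][SiH3:2])c1`

One class holds both reactions shown: taken from left to right as drawn, either one is a shift of a hydrogen from sulfur to silicon in the Lewis adduct of a silylene with a single thiol molecule, the second half of the insertion into the S-H bond, computed in the gas phase.

One group separates the two structures: the isobutyl member carries an isobutyl group where the 3-methoxyphenyl member carries a 3-methoxyphenyl ring. On the left-hand side of each reaction stands a single molecule. Sulfur S3 holds three bonds, to the end carbon of the chain, to silicon Si2 and to hydrogen H3, and carries a formal positive charge. Si2 holds two hydrogens of its own besides S3 and carries a formal negative charge. On the right-hand side stands again a single molecule, with both formal charges gone: S3 has two bonds, Si2 has four, and three hydrogens stand on Si2, the former H3 among them. Bond changes, once for both reactions: the new bond is Si2-H3, and S3-H3 is lost. The changed group stands at the same spot on each side, at the end of a chain of two methylene carbons that leads to S3. It is on neither S3 nor Si2, nor next to either: two carbons lie between it and S3. In the 3-methoxyphenyl member the ring joins the chain at one ring carbon, and the methoxy group stands meta to that carbon.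

One definition serves both members: right-hand side less left-hand side, taken between the reactant and the product, each at its lowest located minimum; the same structures, those optimised at B3LYP-D3(BJ)/def2-SVP, are used at both levels; a difference of 1.0 kcal/mol or less is too close to call; above that, the lower reaction energy is the more negative or less positive one; the reaction energies compared are electronic ones, for the gas phase.

The reaction energies at B3LYP/def2-SVP are -42.8 kcal/mol (the isobutyl member) and -41.7 kcal/mol (the 3-methoxyphenyl member); the two differ by 1.1 kcal/mol, with the isobutyl member the lower.

At B3LYP-D3(BJ)/def2-SVP the reaction energy of the isobutyl member is -43.3 kcal/mol and that of the 3-methoxyphenyl member -43.9 kcal/mol: a difference of 0.6 kcal/mol, too close to call.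

The 3-methoxyphenyl member's reaction energy less the isobutyl member's equals the energy of an exchange on paper, in which the 3-methoxyphenyl member's reaction runs forwards and the isobutyl member's backwards.

Between B3LYP/def2-SVP and B3LYP-D3(BJ)/def2-SVP the shifts in reaction energy are -0.5 kcal/mol for the isobutyl member, -2.2 kcal/mol for the 3-methoxyphenyl member: the difference goes from +1.1 kcal/mol to -0.6 kcal/mol, a change of 1.7 kcal/mol.

For this class the count runs over 123 pairs, which draw on 117 reactions: this change of level shifts a reaction energy by 0.8 kcal/mol and the difference within a pair by 1.1 kcal/mol, median sizes; in eight pairs out of ten the difference changes by at most 2.2 kcal/mol; for the 53 pairs that can be ranked at B3LYP/def2-SVP, the ranking at B3LYP-D3(BJ)/def2-SVP is the same in 26, reversed in 5 and too close to call in 22; this pair is one of the pairs counted for the class.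

Looking ahead to the next pair of this class, take the difference as it stands at B3LYP/def2-SVP and use that value at B3LYP-D3(BJ)/def2-SVP: eight pairs out of ten stay within 2.2 kcal/mol; the ranking is kept in 26 of 53 ranked pairs; for a single reaction energy the median shift, 0.8 kcal/mol, is not above the 1.1 kcal/mol by which a difference changes; the accuracy of either level is not what these counts test.

This pair: a change of 1.7 kcal/mol in the difference, within the 2.2 kcal/mol that covers eight pairs in ten; the isobutyl member lies lower at B3LYP/def2-SVP, while at B3LYP-D3(BJ)/def2-SVP no lower member can be named.

How often such an estimate holds was counted on some computed cases of the class; for further cases it may hold less often.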